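`CO[C:1]1=[CH:8][C@@H:3](C)[O:5][C:6](=O)[CH2:2]1`

C2-C6 and C3-O5 are the bonds that have to be broken in `CO[C:1]1=[CH:8][C@@H:3](C)[O:5][C:6](=O)[CH2:2]1>>CO[C:1](/[CH:8]=[CH:3]/C)=[CH2:2].O=[C:6]=[O:5]`. The step drawn here, read from left to right, is a retro-hetero-Diels-Alder loss of carbon dioxide from a 3,6-dihydro-2-pyranone to a diene.

The reactant is a six-membered ring with one oxygen in it. Its atoms run C1, C8, C3, O5, C6, C2 and back to C1. C1 bears a methoxy group and is joined by the ring's one carbon-carbon double bond to C8, which carries one hydrogen. C3 carries a methyl group and one hydrogen, and it is the molecule's one stereocentre, drawn with a defined configuration. O5 is the ring oxygen of the ester group and joins C3 to C6. C6 is the carbonyl carbon of that group, with its carbonyl oxygen outside the ring. C2 is a methylene carbon between C6 and C1 and bears only its two hydrogens.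

Each of the six ring bonds changes in this step. C2-C6 breaks, which separates the methylene carbon from the carbonyl carbon. C3-O5 breaks, which separates the ring oxygen from the carbon that bears the methyl group. The ring is cut in two places, and two molecules result. C2-C1 rises to a double bond, C8-C3 rises to a double bond, and C1-C8 drops to a single bond. O5-C6 rises to a double bond.

What is new in the carbon product is an open chain with two double bonds: a terminal methylene at C2, and a trans double bond between C8 and C3, so C3 is a stereocentre no longer. The methoxy group stays on C1. The other product, from C6, O5 and the carbonyl oxygen, is carbon dioxide.

Both barriers count from the reactant at its lowest located minimum, at B3LYP-D3(BJ)/def2-SVP, with geometries and harmonic frequencies of that level, as an ideal gas at 298.15 K and 1 atm; in this class one molecule passes through the saddle point. Added here are the changes in zero-point energy and thermal enthalpy and the entropy term, which is minus the temperature times the change in entropy. 29.4 kcal/mol in electronic energy, 27.4 kcal/mol in free energy: a correction of -2.0 kcal/mol. One molecule keeps its translation and nearly all its rotation: the entropy term alone comes to -0.1 kcal/mol. In the 491 reactions counted for this class the median correction is -2.2 kcal/mol, four in five from -2.9 kcal/mol to -1.4 kcal/mol; here it lies inside that range. Among these reactions a correction of -2.2 kcal/mol brought the electronic barrier to the one in free energy, within a margin of 0.8 kcal/mol, in at least four cases in five. What the median correction gives here, 27.2 kcal/mol, misses the computed 27.4 kcal/mol by 0.2 kcal/mol: inside the margin.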